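What happens to the trimethylsilyl group in this molecule, and how far does its barrier depend on the calculation? Let us begin with the drawing: `C[Si:7](C)(C)[O:3]/[CH:9]=[CH:6]\[CH:4]=[N:1]\C1CC1>>C[Si:7](C)(C)[N:1](C1CC1)/[CH:4]=[CH:6]\[CH:9]=[O:3]`. Si7 bears three methyl groups and is bonded to O3, and O3 sits on C9. At the other end of the chain, N1 bears a cyclopropyl group and has no bond to silicon.

The step drawn here, read from left to right, is a 1,5-shift of a silyl group from oxygen to nitrogen.

Now take the reactant atom by atom. Its chain runs from O3 through C9, C6 and C4 to N1, with a double bond between C9 and C6, a single bond between C6 and C4, and a double bond between C4 and N1. O3 and C4 stand on the same side of the double bond between C9 and C6.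

In the step, N1-Si7 forms and O3-Si7 breaks. C9-O3 rises to a double bond, and C6-C9 drops to a single bond. C4-C6 rises to a double bond, and N1-C4 drops to a single bond. In the product, N1 bears the silyl group, the cyclopropyl group and C4, and O3 is a carbonyl oxygen on C9.

Geometries from B3LYP-D3(BJ)/def2-SVP; on them electronic energies in the gas phase, barriers from the reactant at its lowest located minimum. At B3LYP-D3(BJ)/def2-SVP this step's barrier is 13.9 kcal/mol, at B3LYP-D3(BJ)/def2-TZVP 17.5 kcal/mol: a move by +3.6 kcal/mol. Over 38 steps of the class, computed alike, that change has a median of +1.2 kcal/mol; its middle eight tenths run from +0.8 kcal/mol to +2.8 kcal/mol: this step lies over the upper end of that span. Here the allowance outweighs the class's median move, +1.2 kcal/mol; take the barrier at B3LYP-D3(BJ)/def2-SVP of a next step computed alike and add the median of its class; the barrier at B3LYP-D3(BJ)/def2-TZVP should lie within 1.6 kcal/mol of that: no fewer than eight of ten counted steps lay within the allowance. Before anything is added, this step's two barriers stand 3.6 kcal/mol apart; with the median added the sum reads 15.1 kcal/mol and misses by 2.4 kcal/mol: outside the allowance. This step is not among the 38 steps counted.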